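`C/[N:3]=[C:1](c1ccoc1)/[CH:5]=[CH:8]\[O:2][SiH:6](C)C`

The bond N3-Si6 has to be made and the bond O2-Si6 has to be broken in this step: `C/[N:3]=[C:1](c1ccoc1)/[CH:5]=[CH:8]\[O:2][SiH:6](C)C>>C[N:3](/[C:1](c1ccoc1)=[CH:5]\[CH:8]=[O:2])[SiH:6](C)C`. The step drawn here, read from left to right, is a 1,5-shift of a silyl group from oxygen to nitrogen.

What is the reactant? It is an open chain of the atoms O2, C8, C5, C1 and N3, with Si6 on the oxygen end. O2 is the oxygen of a silyl enol ether, joined to C8, and C5-C8 is the double bond of that enol ether. C1 is joined to C5 by a single bond and to N3 by the double bond of an imine.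

What sits at the reacting atoms? Si6 carries one hydrogen and two methyl groups. N3 carries one methyl group. C1 carries a furan ring, attached through a ring carbon that has no bond to the ring oxygen. C5 and C8 each carry one hydrogen.

What is new in the product? Si6 now stands on N3, an amine nitrogen bearing Si6, its methyl group and C1. N3-C1 drops to a single bond and C1-C5 rises to a double bond. C5-C8 drops to a single bond and C8-O2 rises to a double bond, which makes O2 the oxygen of an aldehyde.

Geometries from B3LYP-D3(BJ)/def2-SVP; on them electronic energies in the gas phase, barriers from the reactant at its lowest located minimum. From B3LYP-D3(BJ)/def2-SVP to B3LYP-D3(BJ)/def2-TZVP this step's barrier goes from 3.6 kcal/mol to 4.3 kcal/mol: by +0.7 kcal/mol. Over 64 steps of the class, computed alike, that change has a median of +1.1 kcal/mol; its middle eight tenths run from +0.7 kcal/mol to +3.0 kcal/mol: this step lies at the lower edge of that span. The class moves by +1.1 kcal/mol in the median, by less than its allowance; on a single step the median may help or not; for a next step computed alike expect the barrier at B3LYP-D3(BJ)/def2-TZVP within 1.9 kcal/mol of its barrier at B3LYP-D3(BJ)/def2-SVP plus the class's median: it held in eight of ten or more of these steps. Left as it stands, this step's 3.6 kcal/mol at B3LYP-D3(BJ)/def2-SVP lies 0.7 kcal/mol from its barrier at B3LYP-D3(BJ)/def2-TZVP; the class's median added gives a sum of 4.7 kcal/mol, 0.4 kcal/mol away: within the allowance. This step belongs to the 64 steps counted.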